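`C/[N:6]=[N+:4](\C)[N-:1]C1CC1.CO[CH:7]=[CH2:8]`

The nitrogen chain on the left has three atoms. N1 at one end carries the cyclopropyl ring and the formal negative charge. N4 in the middle carries a methyl group and the formal positive charge. N6 at the other end is joined to N4 by the double bond and carries a methyl group of its own. The alkene has the methoxy group on C7 and a hydrogen beside it, while C8 is a plain methylene end. The reaction as drawn is `C/[N:6]=[N+:4](\C)[N-:1]C1CC1.CO[CH:7]=[CH2:8]>>CO[C@H:7]1[N:1](C2CC2)[N:4](C)[N:6](C)[CH2:8]1`.

As drawn, from left to right, this step is a 1,3-dipolar cycloaddition of an azimine to an alkene.

Two bonds form: C8 joins N6, and C7 joins N1. The carbon bearing the methoxy group thus ends up bonded to the nitrogen bearing the cyclopropyl ring, and the methylene carbon to the nitrogen bearing the outer methyl group. N6-N4 drops to a single bond, and C8-C7 drops to a single bond. The drawn product has a ring of five atoms, three nitrogens in a row and two carbons. It is neutral at every atom, and its one stereocentre is the carbon with the methoxy group. The transition state of this calculation is the exo one.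

From here on, what follows is electronic energy at B3LYP-D3(BJ)/def2-SVP in the gas phase, with each barrier counted from the complex of the two partners, wherever nothing else is named. Also, by bond order is meant the Wiberg bond order in the IAO basis, by charge the IAO charge. The path runs in one stage.

The pairs to watch are N6 with C8 and N1 with C7: the point at 25% of the stretch of the path in which the bonds change has an electronic energy at B3LYP-D3(BJ)/def2-SVP in the gas phase of 20.1 kcal/mol above the complex of the two partners, with 2.27 Å for N6-C8 (bond order 0.18), 2.47 Å for N1-C7 (0.14).

Where does the transition state lie? The transition state is reached at 47% of the stretch of the path in which the bonds change.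

How high is the transition state? The calculation gives a 25.7 kcal/mol barrier at B3LYP-D3(BJ)/def2-SVP in the gas phase, in electronic energy, above the complex of the two partners. Beside it stands a 28.5 kcal/mol barrier at ωB97M-V/def2-TZVP//B3LYP-D3(BJ)/def2-SVP in the gas phase, in electronic energy, above the complex of the two partners.

How far have N6-C8 and N1-C7 come at the transition state? The two forming bonds have made 42% of their change in bond order at the transition state, on average: by that measure (under 40% early, over 60% late) it is central; where it lies on the way, in per cent of the stretch, is another measure.

Return now to the same two pairs, N6 with C8 and N1 with C7: the point at 76% of the stretch of the path in which the bonds change has an electronic energy at B3LYP-D3(BJ)/def2-SVP in the gas phase of 8.6 kcal/mol above the complex of the two partners, with 1.63 Å for N6-C8 (bond order 0.89), 1.92 Å for N1-C7 (0.69).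

From the point at 76% of that stretch the energy has 26.0 kcal/mol yet to fall to the minimum at the product end of the path. For the whole step, the calculation finds a -17.4 kcal/mol reaction energy at B3LYP-D3(BJ)/def2-SVP in the gas phase, in electronic energy, between the minima at the two ends of the path.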